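The bonds to make in `[N-:4]=[N+:9]=[O:3].CC(C)(C)[C:1]1=[CH:8]CCC1>>CC(C)(C)[C@:1]12CCC[C@H:8]1[O:3][N:9]=[N:4]2` are O3-C8 and N4-C1, and as drawn nothing comes apart completely. C8-C1 drops to a single bond, and O3-N9 drops to a single bond. The step drawn here, read from left to right, is a 1,3-dipolar cycloaddition of nitrous oxide to an alkene.

Reading the partners: O3 and N4 are the two ends of the three-atom chain, with N9 in the middle. C8 is the ring carbon that carries a hydrogen, and C1 is the ring carbon that carries the tert-butyl group. O3 ends up on C8 and N4 on C1. The new ring in the product runs C1, N4, N9, O3, C8, which makes five atoms, and it shares C8-C1 with the original five-membered carbon ring.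

At the saddle point the reacting atoms form a ring of five atoms. That saddle point and the minima on both sides were optimised at B3LYP-D3(BJ)/def2-SVP, and every other level here is a single point on those geometries. How high does the barrier come out at each level? How far does each value sit from the one at the geometry's own level? And what does the reaction energy come to at each?

Unless something else is named, an energy here is an electronic energy at B3LYP-D3(BJ)/def2-SVP in the gas phase and a barrier is counted from the separated molecules. The geometry's own level gives a barrier that comes to 21.3 kcal/mol above the separated molecules, in electronic energy at B3LYP-D3(BJ)/def2-SVP in the gas phase. The first single point, in the basis set of the geometry, yields a barrier that comes to 28.9 kcal/mol above the separated molecules, in electronic energy at B3LYP/def2-SVP//B3LYP-D3(BJ)/def2-SVP in the gas phase. The next one, in that basis set too, arrives at a barrier that comes to 22.2 kcal/mol above the separated molecules, in electronic energy at PBE0-D3(BJ)/def2-SVP//B3LYP-D3(BJ)/def2-SVP in the gas phase. Moving to another basis set, the calculation has a barrier that comes to 24.4 kcal/mol above the separated molecules, in electronic energy at M06-2X/6-31G(d)//B3LYP-D3(BJ)/def2-SVP in the gas phase. The last level brings a third basis set and a barrier that comes to 30.3 kcal/mol above the separated molecules, in electronic energy at ωB97X-D/def2-TZVP//B3LYP-D3(BJ)/def2-SVP in the gas phase.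

Now the reaction energies, in the same order of levels. The geometry's own level has a reaction energy of -12.8 kcal/mol between the separate, relaxed molecules of the two sides, in electronic energy at B3LYP-D3(BJ)/def2-SVP in the gas phase. The first single point has a reaction energy of -5.4 kcal/mol between the separate, relaxed molecules of the two sides, in electronic energy at B3LYP/def2-SVP//B3LYP-D3(BJ)/def2-SVP in the gas phase. Next stands a reaction energy of -17.5 kcal/mol between the separate, relaxed molecules of the two sides, in electronic energy at PBE0-D3(BJ)/def2-SVP//B3LYP-D3(BJ)/def2-SVP in the gas phase. Then comes a reaction energy of -23.1 kcal/mol between the separate, relaxed molecules of the two sides, in electronic energy at M06-2X/6-31G(d)//B3LYP-D3(BJ)/def2-SVP in the gas phase. The last level ends on a reaction energy of -12.5 kcal/mol between the separate, relaxed molecules of the two sides, in electronic energy at ωB97X-D/def2-TZVP//B3LYP-D3(BJ)/def2-SVP in the gas phase.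

Now the barrier at each single point against the geometry's own level. Going from B3LYP-D3(BJ)/def2-SVP to B3LYP/def2-SVP//B3LYP-D3(BJ)/def2-SVP, in electronic energy in the gas phase, raises the barrier, counted from the separated molecules, by 7.6 kcal/mol. For the next level, going from B3LYP-D3(BJ)/def2-SVP to PBE0-D3(BJ)/def2-SVP//B3LYP-D3(BJ)/def2-SVP, in electronic energy in the gas phase, moves the barrier, counted from the separated molecules, by 0.9 kcal/mol: the two values count as about the same. With the change of basis set, going from B3LYP-D3(BJ)/def2-SVP to M06-2X/6-31G(d)//B3LYP-D3(BJ)/def2-SVP, in electronic energy in the gas phase, raises the barrier, counted from the separated molecules, by 3.1 kcal/mol. And for the last level, going from B3LYP-D3(BJ)/def2-SVP to ωB97X-D/def2-TZVP//B3LYP-D3(BJ)/def2-SVP, in electronic energy in the gas phase, raises the barrier, counted from the separated molecules, by 9.0 kcal/mol.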